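Start with the five-membered ring, `C[C:8]1=[CH:3][CH:9]=[CH:4]C1`: a methyl group sits on C8, and C4 carries a hydrogen. The aldehyde `FC(F)C[CH:2]=[O:5]` has a methylene next to its carbon C2, that methylene carries the difluoromethyl group, and O5 is the carbonyl oxygen. The whole step is drawn as `C[C:8]1=[CH:3][CH:9]=[CH:4]C1.FC(F)C[CH:2]=[O:5]>>C[C@:8]12C[C@H:4]([CH:9]=[CH:3]1)[C@@H:2](CC(F)F)[O:5]2`. C4-C2 and C8-O5 are the new bonds. C2-O5, C4-C9 and C3-C8 each drop to a single bond, and C9-C3 rises to a double bond.

As drawn, from left to right, this step is a hetero-Diels-Alder reaction of a diene with a heterodienophile.

The forecaster reasoned that a carbonyl group would be a poor partner compared with an alkene. It thought the carbonyl pi bond was strong and polarized. The difluoromethyl group was expected to help the barrier slightly through the sigma framework. The forecaster reasoned that the methyl-bearing end would be the stronger donor, which is probably mistaken, as a methyl there usually makes the far end, C4, the stronger donor. On that premise, it judged that bonding the methyl-bearing end to oxygen would miss the best donor-acceptor match. The forecaster concluded that the barrier would be that of an unactivated aldehyde adding to a cyclic diene. The forecaster reasoned that trading two pi bonds for two sigma bonds would release energy. It expected the bicyclic product and the lost diene conjugation to temper that gain.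

For the numbers, what follows is electronic energy at ωB97M-V/def2-TZVP on geometries from B3LYP-D3(BJ)/def2-SVP in the gas phase, with each barrier counted from the separated molecules, wherever nothing else is named. The transition state computed for this step is the exo one; the endo one lies lower in energy. The calculation gives a 16.0 kcal/mol barrier above the separated molecules, in electronic energy at ωB97M-V/def2-TZVP//B3LYP-D3(BJ)/def2-SVP in the gas phase. The blind forecast of 27.0 kcal/mol for the barrier in electronic energy above the separated molecules at ωB97M-V/def2-TZVP//B3LYP-D3(BJ)/def2-SVP in the gas phase lies 11.0 kcal/mol over the calculated value.

The same saddle point also carries a 21.5 kcal/mol barrier above the complex of the two partners, in electronic energy at ωB97M-V/def2-TZVP//B3LYP-D3(BJ)/def2-SVP in the gas phase. The two zeros can be compared on the optimisation method too. Counted from the complex of the two partners the barrier in electronic energy at B3LYP-D3(BJ)/def2-SVP in the gas phase is 7.9 kcal/mol higher than counted from the separated molecules. One caution: in a basis of this size each partner borrows the other's basis functions once the two are close, which lowers the complex and the transition state by a few kcal/mol against the separated molecules (basis-set superposition).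

Next comes the method, with the geometries left alone. Side by side, with the saddle point and the minima on both sides kept as optimised at B3LYP-D3(BJ)/def2-SVP, the barrier in electronic energy above the separated molecules in the gas phase comes to 12.9 kcal/mol at B3LYP-D3(BJ)/def2-SVP, 15.9 kcal/mol at B3LYP-D3(BJ)/def2-TZVP, 18.2 kcal/mol at ωB97X-D/def2-TZVP and 16.0 kcal/mol at ωB97M-V/def2-TZVP. Taking the first move on its own, from B3LYP-D3(BJ)/def2-SVP to B3LYP-D3(BJ)/def2-TZVP//B3LYP-D3(BJ)/def2-SVP the barrier, counted from the separated molecules, rises by 3.0 kcal/mol; both barriers are in electronic energy in the gas phase. For the second move, from B3LYP-D3(BJ)/def2-SVP to ωB97X-D/def2-TZVP//B3LYP-D3(BJ)/def2-SVP the barrier, counted from the separated molecules, rises by 5.3 kcal/mol; both barriers are in electronic energy in the gas phase.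

Continuum solvent comes last, with one solvent at a time. At B3LYP-D3(BJ)/def2-SVP, in electronic energy, a conductor-like polarizable continuum model of toluene in place of the gas phase moves the barrier, counted from the separated molecules, by 0.5 kcal/mol: the two values count as about the same, and at B3LYP-D3(BJ)/def2-SVP, in electronic energy, the SMD (solvation model based on density) continuum model of toluene in place of the gas phase raises the barrier, counted from the separated molecules, by 1.6 kcal/mol. Then the second solvent. At B3LYP-D3(BJ)/def2-SVP, in electronic energy, a conductor-like polarizable continuum model of acetonitrile in place of the gas phase moves the barrier, counted from the separated molecules, by 0.9 kcal/mol: the two values count as about the same, and at B3LYP-D3(BJ)/def2-SVP, in electronic energy, the SMD (solvation model based on density) continuum model of acetonitrile in place of the gas phase raises the barrier, counted from the separated molecules, by 2.1 kcal/mol.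

That leaves the question of where the step leads. The blind forecast of -14.0 kcal/mol for the reaction energy in electronic energy between the separate, relaxed molecules of the two sides at ωB97M-V/def2-TZVP//B3LYP-D3(BJ)/def2-SVP in the gas phase lies 2.4 kcal/mol over the calculated value. The calculation reaches a reaction energy of -16.4 kcal/mol between the separate, relaxed molecules of the two sides, in electronic energy at ωB97M-V/def2-TZVP//B3LYP-D3(BJ)/def2-SVP in the gas phase. The path itself has a reaction energy of -10.9 kcal/mol between the minima at the two ends of the path, in electronic energy at ωB97M-V/def2-TZVP//B3LYP-D3(BJ)/def2-SVP in the gas phase. The optimisation method gives a reaction energy of -5.3 kcal/mol between the minima at the two ends of the path, in electronic energy at B3LYP-D3(BJ)/def2-SVP in the gas phase.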